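In `O=[C:8]=[CH:9]F` the carbon C8 is doubly bonded both to its oxygen and to C9, and C9 carries a fluorine and a hydrogen. In `FC(F)(F)c1cccc([CH:6]=[O:5])c1` the aldehyde carbon C6 is doubly bonded to O5 and carries a hydrogen and the aryl ring. The trifluoromethyl group stands on that ring, meta to the carbon that bears C6's bond. The fluorine and the aryl ring thus sit directly on the two carbons that are to meet.

The whole change is written as `O=[C:8]=[CH:9]F.FC(F)(F)c1cccc([CH:6]=[O:5])c1>>O=[C:8]1[C@H:9](F)[C@H:6](c2cccc(C(F)(F)F)c2)[O:5]1`. Two bonds form, C9-C6 and C8-O5. C9-C8 drops to a single bond, and C6-O5 drops to a single bond. The product is a lactone with a four-membered ring of one oxygen and three carbons. In that ring C6 and C9 are neighbours, with the aryl ring on C6 and the fluorine on C9.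

The fork here is one of configuration, as both paths make the same bonds. Each path goes by the name of its product: the cis lactone path ends in `O=[C:8]1[O:5][C@@H:6](c2cccc(C(F)(F)F)c2)[C@H:9]1F`, and the trans lactone path ends in `O=[C:8]1[O:5][C@@H:6](c2cccc(C(F)(F)F)c2)[C@@H:9]1F`. Read side by side, the two drawn products differ at C9, and C6 is drawn alike in both.

The forecaster pictured the aldehyde arriving in a crossed approach along one face of the ketene. It reasoned that the substituent on C9 pointing toward the partner would meet the contact, and that the outward one would not. The forecaster expected that the outward substituent would end up on the same side of the ring as the aryl group. The forecaster thought that fluorine would be best kept away from the carbonyl oxygen, and that this would place it in the outer position. The forecaster expected that the cis lactone path would have the lower barrier. The forecaster also guessed a value for the gap between the two barriers.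

As a convention for all that comes now, energies are given in electronic energy at ωB97M-V/def2-TZVP//B3LYP-D3(BJ)/def2-SVP in the gas phase, unless something else is named, and a barrier is counted from the separated molecules. The blind forecast that the cis lactone path would have the lower barrier does not hold: the barrier in electronic energy above the separated molecules at ωB97M-V/def2-TZVP//B3LYP-D3(BJ)/def2-SVP in the gas phase on the trans lactone path, 11.1 kcal/mol, is lower than that on the cis lactone path, 13.0 kcal/mol. As to the size of the gap, the blind forecast of 1.5 kcal/mol for the gap by which the cis lactone path would lie below the other, both barriers taken in electronic energy above the separated molecules at ωB97M-V/def2-TZVP//B3LYP-D3(BJ)/def2-SVP in the gas phase, came out 3.4 kcal/mol too large.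

Stated for the two paths as computed, the trans lactone path is favoured over the cis lactone path, of the paths computed: the barrier in electronic energy above the separated molecules at ωB97M-V/def2-TZVP//B3LYP-D3(BJ)/def2-SVP in the gas phase of the trans lactone path lies 1.9 kcal/mol below that of the cis lactone path.

At the product side of the two paths, the reaction energy in electronic energy between the separate, relaxed molecules of the two sides at ωB97M-V/def2-TZVP//B3LYP-D3(BJ)/def2-SVP in the gas phase on the cis lactone path, -41.3 kcal/mol, and that on the trans lactone path, -41.7 kcal/mol, are about the same.

The transition states remain to be compared, and the bond orders are of Wiberg's kind, in the IAO basis, at B3LYP-D3(BJ)/def2-SVP. The transition state is early in both paths. The cis lactone path comes to a synchronicity of 0.68 at the transition state of the cis lactone path. The trans lactone path comes to a synchronicity of 0.63 at the transition state of the trans lactone path. For the forming bonds C9-C6 and C8-O5, the two paths are about the same in the mean share of their change in bond order that the two forming bonds have made, the share of its change in bond order that C9-C6 has made and the share of its change in bond order that C8-O5 has made, all at the transition state.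

A second pair of barriers can be set beside the first, from the same optimised structures: the barrier in electronic energy above the separated molecules at B3LYP-D3(BJ)/def2-SVP in the gas phase on the trans lactone path, 5.7 kcal/mol, is lower than that on the cis lactone path, 7.7 kcal/mol.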